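A: What does it cost to close the ring in `[CH2:3]=[CH:5]COc1[c:4]c(c[nH]c1=O)-c1cccc(-n2nccc2)c1>>c1c(-n2nccc2)cccc1-c1c[nH]c(=O)c2OC[CH:5][CH2:3][c:4]21`?

B: Read the drawing before any energy. Which bonds have to change?

A: One bond forms, C3-C4, and nothing breaks outright. C3-C5 falls to a single bond. C4 is the ring carbon with the unpaired electron in the reactant. C3 is the methylene end of the allyl group.

B: What sits next to the reacting atoms?

A: One neighbour of C4 carries the allyl group through its oxygen, and the other neighbour carries the aryl group. In the product, C5 bears the unpaired electron.

A: As drawn, the step is an attack of an aryl radical on an allyl group that closes a six-membered ring.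

B: How close do C3 and C4 come at the saddle point, and how much has the double bond stretched there?

A: The optimised transition state has C3-C4 of length 2.30 Å in the transition state and C3-C5 at 1.35 Å at the saddle.

B: And what do the two sides look like?

A: The drawn double bond has C3-C5 at 1.32 Å in the path's first minimum. The product has a C3-C5 length of 1.48 Å at the product end of the path and C3-C4 at 1.51 Å at the end of the path.

B: Now the energy. What are we counting in?

A: Behind the coordinates and energies stands a neural network potential, OrbMol v2. The measure is gas-phase electronic energy, from the starting minimum.

B: So what is the price of the closure?

A: The ring closure carries a 6.0 kcal/mol barrier. One initial conformer underlies the barrier.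

B: And where does the step finish?

A: The step comes out with a -37.5 kcal/mol reaction energy, from one end of the path to the other. The potential was built to copy ωB97M-V with def2-TZVPD.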